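Let us begin with the ring of atoms in which the bonds change, and write the whole step on the board: `C1CC1[N+:5](=[CH2:8])[O-:3].O=C/[CH:2]=[CH:6]/C(F)(F)F>>O=C[C@H:2]1[CH2:8][N:5](C2CC2)[O:3][C@@H:6]1C(F)(F)F`. At the saddle point the reacting atoms form a ring of five atoms, and we can walk round it: C8, N5, O3, C6, C2, and back to C8. The step drawn here, read from left to right, is a 1,3-dipolar cycloaddition of a nitrone to an alkene.

On the left, N5 carries the cyclopropyl group, and the methylene carbon C8 and the oxygen O3 are the two ends of the dipole. In the alkene, C2 bears the formyl group and C6 bears the trifluoromethyl group, with a double bond joining them. Two bonds form, C8-C2 and O3-C6. C8-N5 drops to a single bond, and C2-C6 drops to a single bond. This saddle point is exo, with the formyl group s-trans to the reacting double bond beside it.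

The saddle point and the minima on both sides were optimised at B3LYP-D3(BJ)/def2-SVP in gas phase. Every other level on our board today is a single point on those geometries. So we have open questions. How high is the barrier at each level? And how far apart do the numbers lie?

What follows is electronic energy at B3LYP-D3(BJ)/def2-SVP in the gas phase, with each barrier counted from the separated molecules, wherever nothing else is named. For the optimised structures, the calculation finds a barrier of 3.8 kcal/mol at B3LYP-D3(BJ)/def2-SVP in the gas phase, in electronic energy, above the separated molecules.

Now the single points, one level at a time. The first brings a barrier of 12.5 kcal/mol at B3LYP/def2-SVP//B3LYP-D3(BJ)/def2-SVP in the gas phase, in electronic energy, above the separated molecules. The second brings a barrier of 11.8 kcal/mol at B3LYP/6-31G(d)//B3LYP-D3(BJ)/def2-SVP in the gas phase, in electronic energy, above the separated molecules. The third, from another functional and another basis set, brings a barrier of 6.6 kcal/mol at PBE0-D3(BJ)/def2-TZVP//B3LYP-D3(BJ)/def2-SVP in the gas phase, in electronic energy, above the separated molecules.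

What about the two ends of the step, taken apart from the saddle point? The optimisation level itself has a reaction energy of -31.0 kcal/mol at B3LYP-D3(BJ)/def2-SVP in the gas phase, in electronic energy, between the separate, relaxed molecules of the two sides. Our first single point carries a reaction energy of -23.7 kcal/mol at B3LYP/def2-SVP//B3LYP-D3(BJ)/def2-SVP in the gas phase, in electronic energy, between the separate, relaxed molecules of the two sides. Our second carries a reaction energy of -25.0 kcal/mol at B3LYP/6-31G(d)//B3LYP-D3(BJ)/def2-SVP in the gas phase, in electronic energy, between the separate, relaxed molecules of the two sides. Our third carries a reaction energy of -32.3 kcal/mol at PBE0-D3(BJ)/def2-TZVP//B3LYP-D3(BJ)/def2-SVP in the gas phase, in electronic energy, between the separate, relaxed molecules of the two sides.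

Let us go back to the barrier and ask how large each shift is against the level of the geometries, keeping the same sequence. In electronic energy in the gas phase, the change from B3LYP-D3(BJ)/def2-SVP to B3LYP/def2-SVP//B3LYP-D3(BJ)/def2-SVP raises the barrier, counted from the separated molecules, by 8.7 kcal/mol. For the second single point, in electronic energy in the gas phase, the change from B3LYP-D3(BJ)/def2-SVP to B3LYP/6-31G(d)//B3LYP-D3(BJ)/def2-SVP raises the barrier, counted from the separated molecules, by 8.0 kcal/mol. And for the third, in electronic energy in the gas phase, the change from B3LYP-D3(BJ)/def2-SVP to PBE0-D3(BJ)/def2-TZVP//B3LYP-D3(BJ)/def2-SVP raises the barrier, counted from the separated molecules, by 2.8 kcal/mol.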